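What happens in this step, and how high is its barrier?

Begin with what sits on the reacting atoms in the drawing: `Clc1ccccc1CC[S@H+:3][SiH2-:2]>>Clc1ccccc1CC[S:3][SiH3:2]`. As drawn, from left to right, this step is a shift of a hydrogen from sulfur to silicon in the Lewis adduct of a silylene with a single thiol molecule, the second half of the insertion into the S-H bond, computed in the gas phase.

On the left, S3 bears a formal positive charge and carries three partners: H3, Si2 and a chain of two methylene groups. Si2 bears a formal negative charge and has two hydrogens of its own besides S3 and no further partner. The chain ends on a benzene ring, and the ring carries a chlorine on the carbon next to the one that holds the chain. H3 leaves S3 and passes to Si2. The S3-H3 bond breaks and the Si2-H3 bond forms. On the right, both formal charges are gone: the product is a neutral molecule in which S3 has two neighbours, Si2 and the chain carbon, and Si2 holds three hydrogens, the former H3 among them.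

Every barrier is taken from the reactant at its lowest located minimum; nothing was optimised in a solvent model: the gas-phase geometries are kept, and the energy in such a model is computed on them as they are; the level is B3LYP-D3(BJ)/def2-SVP throughout, and the kind of energy is electronic. From the gas phase to a conductor-like polarizable continuum model of toluene this step's barrier goes from 16.9 kcal/mol to 19.2 kcal/mol; the shift with the change of medium is +2.3 kcal/mol. Among the steps counted for the class, 141 in all, the barrier shifts by a median of +2.0 kcal/mol, in eight of ten steps by +1.5 kcal/mol to +2.4 kcal/mol; this step, itself counted, lies within that span. If a further step of this class is in question, its barrier in the gas phase plus 2.0 kcal/mol stands for the one in the conductor-like model of toluene; the margin on that is 0.5 kcal/mol, the span's greatest distance from the median; no error of a continuum model is in that margin, only the spread of the shift. Worked through for this step, 16.9 kcal/mol plus 2.0 kcal/mol equals 18.9 kcal/mol; the calculation in the conductor-like model of toluene gives 19.2 kcal/mol; the two lie 0.3 kcal/mol apart, inside the margin; the barrier in the gas phase, left as it is, lies 2.3 kcal/mol from the value computed in the conductor-like model of toluene.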